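`C[S@@:5](=[O:7])[CH2:1]/[CH:8]=[CH:2]/C1OCCO1`

A: Read the reactant outward from sulfur. S5 carries a methyl group and O7, and it is joined to the methylene carbon C1. C1 stands next to the alkene carbon C8, and the other alkene carbon, C2, bears a ring of five atoms with two oxygens in it. The step as drawn is `C[S@@:5](=[O:7])[CH2:1]/[CH:8]=[CH:2]/C1OCCO1>>C[S:5][O:7][C@H:2](C1OCCO1)[CH:8]=[CH2:1]`.

B: Which bonds change?

A: C2-O7 forms and C1-S5 breaks. In the same step, C8-C1 rises to a double bond, C2-C8 drops to a single bond, and S5-O7 drops to a single bond. On the right, O7 bridges S5 and C2, and C1 is the methylene end of a new alkene.

As drawn, from left to right, this step is a [2,3]-sigmatropic rearrangement of an allylic sulfoxide or selenoxide (the Mislow-Evans type).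

B: What does the transition state look like, and where was it found?

A: At the transition state the reacting atoms form a ring of five atoms. The saddle point and the minima on both sides were optimised at B3LYP-D3(BJ)/def2-SVP in the gas phase. Every other level is a single point on those structures.

B: How far does each of those levels shift the barrier? And how high is the barrier at each?

A: The setting, unless another is named: electronic energy, B3LYP-D3(BJ)/def2-SVP, the gas phase, with a barrier measured from the reactant at its lowest located minimum. Start with the level on the same basis set, where with B3LYP-D3(BJ)/def2-SVP as the reference, B3LYP/def2-SVP//B3LYP-D3(BJ)/def2-SVP moves the barrier, counted from the reactant at its lowest located minimum, by no more than 0.1 kcal/mol, in electronic energy in the gas phase: the two values count as about the same.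

B: And the remaining levels?

A: The next three share one functional and differ in basis set. With B3LYP-D3(BJ)/def2-SVP as the reference, M06-2X/6-311+G(d,p)//B3LYP-D3(BJ)/def2-SVP gives a barrier, counted from the reactant at its lowest located minimum, that is 6.9 kcal/mol higher, in electronic energy in the gas phase. Next, with B3LYP-D3(BJ)/def2-SVP as the reference, M06-2X/6-31G(d)//B3LYP-D3(BJ)/def2-SVP gives a barrier, counted from the reactant at its lowest located minimum, that is 7.5 kcal/mol higher, in electronic energy in the gas phase. Then, with B3LYP-D3(BJ)/def2-SVP as the reference, M06-2X/def2-TZVP//B3LYP-D3(BJ)/def2-SVP gives a barrier, counted from the reactant at its lowest located minimum, that is 12.3 kcal/mol higher, in electronic energy in the gas phase. The last level brings another functional: with B3LYP-D3(BJ)/def2-SVP as the reference, ωB97X-D/def2-TZVP//B3LYP-D3(BJ)/def2-SVP gives a barrier, counted from the reactant at its lowest located minimum, that is 14.3 kcal/mol higher, in electronic energy in the gas phase.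

B: Now the barriers themselves, in that order.

A: Keeping the structures of the saddle point and of the minima on both sides as B3LYP-D3(BJ)/def2-SVP gave them, the barrier in electronic energy above the reactant at its lowest located minimum in the gas phase is 13.2 kcal/mol at B3LYP-D3(BJ)/def2-SVP, 13.3 kcal/mol at B3LYP/def2-SVP, 20.1 kcal/mol at M06-2X/6-311+G(d,p), 20.7 kcal/mol at M06-2X/6-31G(d), 25.5 kcal/mol at M06-2X/def2-TZVP and 27.5 kcal/mol at ωB97X-D/def2-TZVP.

B: Now the reaction energies. What separates the reactant and the product at each level?

A: The step has a reaction energy of -9.3 kcal/mol in electronic energy between the reactant and the product, each at its lowest located minimum at B3LYP-D3(BJ)/def2-SVP in the gas phase. Beside it stands a reaction energy of -11.1 kcal/mol in electronic energy between the reactant and the product, each at its lowest located minimum at B3LYP/def2-SVP//B3LYP-D3(BJ)/def2-SVP in the gas phase. Next comes a reaction energy of -9.5 kcal/mol in electronic energy between the reactant and the product, each at its lowest located minimum at M06-2X/6-311+G(d,p)//B3LYP-D3(BJ)/def2-SVP in the gas phase. Then comes a reaction energy of -10.6 kcal/mol in electronic energy between the reactant and the product, each at its lowest located minimum at M06-2X/6-31G(d)//B3LYP-D3(BJ)/def2-SVP in the gas phase. The calculation continues with a reaction energy of -1.0 kcal/mol in electronic energy between the reactant and the product, each at its lowest located minimum at M06-2X/def2-TZVP//B3LYP-D3(BJ)/def2-SVP in the gas phase. The final entry is a reaction energy of 2.5 kcal/mol in electronic energy between the reactant and the product, each at its lowest located minimum at ωB97X-D/def2-TZVP//B3LYP-D3(BJ)/def2-SVP in the gas phase.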